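The bonds to be made and broken stand in the labelled reaction `C[B:7](C)[CH2:2][C:5](c1cccc(C#N)c1)=[O:3]>>C[B:7](C)[O:3][C:5](c1cccc(C#N)c1)=[CH2:2]`: B7-O3 forms and B7-C2 breaks. Boron leaves C2 and takes up O3. C2-C5 rises to a double bond, and C5-O3 drops to a single bond. The two methyl groups stay on B7, and the ring with its cyano group stays on C5. As drawn, from left to right, this step is a 1,3-shift of boron from carbon to oxygen in an alpha-boryl ketone.

What remains open is the height of the climb. How high does the saddle point between these two structures stand? From which minimum does the count start? Does the figure move when the level of theory changes on the same geometries, and when a continuum is placed around them?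

A height needs a convention. Unless something else is named, an energy here is an electronic energy at ωB97M-V/def2-TZVP on geometries from B3LYP-D3(BJ)/def2-SVP in the gas phase, and a barrier is counted from the reactant at its lowest located minimum. On this footing, the saddle point carries a 9.3 kcal/mol barrier in electronic energy above the reactant at its lowest located minimum at ωB97M-V/def2-TZVP//B3LYP-D3(BJ)/def2-SVP in the gas phase.

The count can also start elsewhere. The path, traced from the saddle point toward the reactant, ends in a minimum of its own. Taken from that end of the path, the same saddle point carries a 7.6 kcal/mol barrier in electronic energy above the minimum at the reactant end of the path at ωB97M-V/def2-TZVP//B3LYP-D3(BJ)/def2-SVP in the gas phase.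

The next question concerns the level of theory. What do other levels give on unchanged structures? With the saddle point and the minima on both sides kept as optimised at B3LYP-D3(BJ)/def2-SVP, the barrier in electronic energy above the reactant at its lowest located minimum in the gas phase comes to 10.2 kcal/mol at B3LYP-D3(BJ)/def2-SVP, 9.4 kcal/mol at B3LYP/6-31G(d), 13.3 kcal/mol at ωB97X-D/6-311+G(d,p) and 9.3 kcal/mol at ωB97M-V/def2-TZVP. Each figure can be set against the level on which the geometries were optimised. In the first comparison, going from B3LYP-D3(BJ)/def2-SVP to B3LYP/6-31G(d)//B3LYP-D3(BJ)/def2-SVP, in electronic energy in the gas phase, moves the barrier, counted from the reactant at its lowest located minimum, by 0.8 kcal/mol, which counts as about the same. In the second, going from B3LYP-D3(BJ)/def2-SVP to ωB97X-D/6-311+G(d,p)//B3LYP-D3(BJ)/def2-SVP, in electronic energy in the gas phase, raises the barrier, counted from the reactant at its lowest located minimum, by 3.1 kcal/mol.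

The last question on the barrier concerns the surroundings of the structures. Here each comparison stays at the level of the geometries. First, going from the gas phase to a conductor-like polarizable continuum model of acetonitrile at B3LYP-D3(BJ)/def2-SVP, in electronic energy, raises the barrier, counted from the reactant at its lowest located minimum, by 1.1 kcal/mol. Next, going from the gas phase to a conductor-like polarizable continuum model of toluene at B3LYP-D3(BJ)/def2-SVP, in electronic energy, moves the barrier, counted from the reactant at its lowest located minimum, by 0.6 kcal/mol, which counts as about the same. Then, going from the gas phase to the SMD (solvation model based on density) continuum model of toluene at B3LYP-D3(BJ)/def2-SVP, in electronic energy, moves the barrier, counted from the reactant at its lowest located minimum, by 0.6 kcal/mol, which counts as about the same.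

Where does the step lead once B7-O3 has formed? The path ends with a reaction energy of -18.4 kcal/mol in electronic energy between the minima at the two ends of the path at B3LYP-D3(BJ)/def2-SVP in the gas phase. The calculation also finds a reaction energy of -17.7 kcal/mol in electronic energy between the minima at the two ends of the path at ωB97M-V/def2-TZVP//B3LYP-D3(BJ)/def2-SVP in the gas phase.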